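I start with the drawing: `N#Cc1cccc(/[CH:8]=[CH:5]/[CH2:6][SiH3:3])c1>>N#Cc1cccc([C@@H:8]([CH:5]=[CH2:6])[SiH3:3])c1`. C8 carries a benzene ring, and that ring carries a cyano group. C8 is doubly bonded to C5, which bears only a hydrogen besides its two carbon neighbours. C5 is joined to C6, a methylene carbon. C6 holds Si3, a silyl group with three hydrogens.

The step drawn here, read from left to right, is a 1,3-silyl shift of an allylsilane.

What has to change? Si3-C8 forms. Si3-C6 breaks. C6-C5 rises to a double bond. C5-C8 drops to a single bond. C8 ends up with four different groups: the hydrogen, the ring, Si3 and C5.

I go to the saddle point. What distances does Si3 keep to its two carbons there? At the start I have Si3-C6 measuring 1.91 Å at the reactant end of the path. The optimised structure has Si3-C8 at 2.34 Å and Si3-C6 at 2.43 Å at the transition state. The end of the journey is Si3-C8 measuring 1.92 Å at the product end of the path.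

Before I go on, I fix one term: by bond order is meant the Wiberg bond order in the IAO basis, by charge the IAO charge, at B3LYP-D3(BJ)/def2-SVP. How far has each bond come? Si3-C6 has covered 79% of the way to its product bond order at the transition state. Si3-C8 has covered 26% of the way to its product bond order. Does Si3 leave C6 ahead of its arrival at C8? Along the path Si3-C8 lags behind Si3-C6. Is there a break in the path? Along the path the bonds change in one stage. Where does the saddle point lie? The transition state is central. The carbon chain has a C6-C5 bond order of 1.35 at the transition state and a C5-C8 bond order of 1.20.

Does charge shift on the silicon as it travels? Si3 starts with a charge of 0.64 e on Si3 at the reactant end of the path and reaches a charge of 0.74 e on Si3 at the transition state.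

Now the energy. How high is the climb? The level is ωB97M-V/def2-TZVP//B3LYP-D3(BJ)/def2-SVP in the gas phase and the energies are given in electronic energy, unless something else is named; a barrier is counted from the minimum at the reactant end of the path. The calculation finds a barrier of 46.9 kcal/mol in electronic energy above the minimum at the reactant end of the path at ωB97M-V/def2-TZVP//B3LYP-D3(BJ)/def2-SVP in the gas phase. Where does the step end? It ends at a reaction energy of 4.6 kcal/mol in electronic energy between the minima at the two ends of the path at ωB97M-V/def2-TZVP//B3LYP-D3(BJ)/def2-SVP in the gas phase.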